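`C/[CH:8]=[CH:4]/[CH2:2][CH2:3]/[CH:6]=[CH:1]/C(N)=O>>C[C@@H:8]([CH:4]=[CH2:2])[C@@H:1](C(N)=O)[CH:6]=[CH2:3]`

`C/[CH:8]=[CH:4]/[CH2:2][CH2:3]/[CH:6]=[CH:1]/Cl>>C[C@@H:8]([CH:4]=[CH2:2])[C@@H:1](Cl)[CH:6]=[CH2:3]`

The pair shown is made of two reactions of a single class: from left to right as drawn, a Cope rearrangement each time.

The single change between the two structures is the group on C1: a carbamoyl group in the carbamoyl member, a chlorine atom in the chloro member. On the left-hand side of each reaction stands an open chain with two double bonds, C8-C4 and C6-C1, whose inner atoms C4 and C6 are linked through the methylene carbons C2 and C3. C8 ends one double bond and bears a methyl group; C1 ends the other and bears the changed group. On the right-hand side stands a branched isomer of that chain. Its new bond is C8-C1, which forms between the two chain ends, and C2-C3 breaks. C4-C2 rises to a double bond and C3-C6 rises to a double bond, so C2 and C3 are terminal methylene carbons on the right-hand side. C8-C4 drops to a single bond and C6-C1 drops to a single bond. The changed group sits directly on an atom whose bonds change, on both sides: on the left-hand side C1 holds it at the end of the double bond C6-C1, and on the right-hand side C1 holds it as a saturated carbon bonded to C8 and C6.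

The same structures, those optimised in the gas phase, are used in both media; what is compared throughout is the electronic reaction energy at B3LYP-D3(BJ)/def2-SVP; right-hand side less left-hand side, taken between the reactant and the product, each at its lowest located minimum: that is either member's reaction energy; which member has the lower, that is the more negative, reaction energy is said only for differences above 1.0 kcal/mol. For the reaction energy in the gas phase the calculation returns 4.8 kcal/mol for the carbamoyl member and 1.7 kcal/mol for the chloro member: the chloro member is lower in reaction energy by 3.1 kcal/mol. The carbamoyl member's reaction energy in a conductor-like polarizable continuum model of toluene amounts to 5.8 kcal/mol, the chloro member's to 1.4 kcal/mol; the two differ by 4.4 kcal/mol, with the chloro member the lower. The difference, the chloro member's reaction energy less the carbamoyl member's, is itself a reaction energy: that of a formal exchange, the chloro member's reaction run forwards and the carbamoyl member's run backwards. The carbamoyl member's reaction energy shifts by +1.0 kcal/mol between the gas phase and the conductor-like model of toluene; the chloro member's shifts by -0.3 kcal/mol; the difference was -3.1 kcal/mol and becomes -4.4 kcal/mol: a change of 1.3 kcal/mol. For 218 pairs from 172 reactions of the class, one reaction energy shifts by 0.1 kcal/mol and a pair's difference by 0.2 kcal/mol (median sizes); in eight pairs out of ten the difference changes by 0.4 kcal/mol at most; a lower member is named in the gas phase in 157 pairs; in the conductor-like model of toluene that member stays lower in 153, gives way in none, and the call is too close in 4; this pair is part of that count. Looking ahead to the next pair of this class, estimate the difference in the conductor-like model of toluene by the one in the gas phase; eight times out of ten the two lie within 0.4 kcal/mol; the lower member stays the lower in 153 of 157 pairs that can be ranked; here the difference is no steadier than a single reaction energy, whose median shift is 0.1 kcal/mol against 0.2 kcal/mol; the counts compare one setting with the other and give no verdict on the continuum model. This pair's own difference changes by 1.3 kcal/mol between the two settings, outside the rule's 0.4 kcal/mol; and the chloro member keeps the lower reaction energy from the gas phase to the conductor-like model of toluene.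

How often such an estimate holds was counted on some computed cases of the class; for further cases it may hold less often.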